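`C[C:1](C)=[S+:5][O-:6].C1CC1[C:2]#[CH:9]`

Bonds first. C1-C9 has to form, and O6-C2 has to form. The step as drawn is `C[C:1](C)=[S+:5][O-:6].C1CC1[C:2]#[CH:9]>>C[C:1]1(C)[S:5][O:6][C:2](C2CC2)=[CH:9]1`. I read the left side. One partner has C1 with two methyl groups and a double bond to S5. S5 carries O6. S5 bears the positive formal charge and O6 the negative one. The other partner has C2 with the cyclopropyl group and a triple bond to C9. C9 carries one hydrogen. I pair the atoms up. C1 meets C9. O6 meets C2.

Now the right side. C1 still holds its two methyl groups, and C2 still holds the cyclopropyl group. C1 is bonded to S5 and to C9. O6 is bonded to S5 and to C2. S5 stands between C1 and O6 on both sides of the arrow. The new ring runs C1, S5, O6, C2, C9 and back to C1. The drawn product holds a ring of five atoms. C1-S5 drops to a single bond. C9-C2 is a triple bond on the left and a double bond on the right.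

The step drawn here, read from left to right, is a 1,3-dipolar cycloaddition of a sulfine (a thiocarbonyl oxide) to an alkyne.

I want to follow the two new bonds along the path. I fix my terms now. Barriers are counted from the complex of the two partners; unless something else is named they are given in electronic energy, in the gas phase, at B3LYP-D3(BJ)/def2-SVP. By bond order is meant the Wiberg bond order in the IAO basis, by charge the IAO charge.

I look at C1-C9 and O6-C2 on the climb. At 26% of the stretch of the path in which the bonds change the electronic energy at B3LYP-D3(BJ)/def2-SVP in the gas phase is 22.4 kcal/mol above the complex of the two partners, with C1-C9 at 2.26 Å (bond order 0.25), O6-C2 at 2.36 Å (0.17). The path has a single stage.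

Where does the transition state lie? The transition state comes at 34% of the stretch of the path in which the bonds change.

How far have the bond changes come there? Judged by how far the bond changes have come at the transition state, 30% on average (under 40% early, over 60% late), the transition state is early; the per cent of the stretch says where it lies on the way, which is another measure.

How high is that saddle point? The climb comes out as a barrier of 23.3 kcal/mol in electronic energy above the complex of the two partners at B3LYP-D3(BJ)/def2-SVP in the gas phase. Beside it stands a barrier of 30.1 kcal/mol in electronic energy above the complex of the two partners at ωB97M-V/def2-TZVP//B3LYP-D3(BJ)/def2-SVP in the gas phase.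

Do C1-C9 and O6-C2 change together or one after the other? Along the path O6-C2 lags behind C1-C9.

Where is each of the two bonds half changed? C1-C9 is half changed at 42% of the stretch of the path in which the bonds change, and O6-C2 is half changed at 57% of that stretch.

I return to C1-C9 and O6-C2 once more. At 100% of the stretch of the path in which the bonds change the electronic energy at B3LYP-D3(BJ)/def2-SVP in the gas phase is 33.9 kcal/mol below the complex of the two partners, with C1-C9 at 1.56 Å (bond order 0.97), O6-C2 at 1.44 Å (0.98). At 100% of that stretch the path is not yet at its end: the energy there lies 16.5 kcal/mol above the minimum at the product end of the path. The calculation gives a reaction energy of -50.4 kcal/mol in electronic energy between the minima at the two ends of the path at B3LYP-D3(BJ)/def2-SVP in the gas phase. Oxidised sulfur needs a larger basis than def2-SVP. This step's reaction energy is better taken from ωB97M-V/def2-TZVP, which on the same geometries gives -42.5 kcal/mol.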